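`CC(C)(C)[N+:9](=[CH2:8])[O-:4].N#CC[C:3]#[CH:6]`

The ring of five reacting atoms in which the bonds change runs through C8, N9 and O4 of one molecule and C3 and C6 of the other, in the reaction `CC(C)(C)[N+:9](=[CH2:8])[O-:4].N#CC[C:3]#[CH:6]>>CC(C)(C)[N:9]1[CH2:8][CH:6]=[C:3](CC#N)[O:4]1`. One molecule is a nitrone: N9 carries the formal positive charge, a tert-butyl group, a double bond to the methylene carbon C8 and a single bond to O4, and O4 carries the formal negative charge. The other molecule is a terminal alkyne: C6 bears one hydrogen and is triply bonded to C3, and C3 bears a methylene group that carries a cyano group. The alkyne's two carbons add across the two ends of the chain C8, N9, O4. C8-C6 forms as a new carbon-carbon bond, and in the same step O4-C3 forms as a new carbon-oxygen bond. C8-N9 drops to a single bond, and C6-C3 drops from a triple to a double bond. The new ring of the product holds no formal charge, and its one double bond lies between C3, which now bears O4, and C6, which now bears C8.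

Of this reaction's class 55 reactions are computed by us and summarised on a card (the numbers of one class's reactions, counted together); each is, as drawn, a 1,3-dipolar cycloaddition of a nitrone to an alkyne; without exception they pair a nitrone with a terminal alkyne; the card takes, of each reaction, the path that bonds the substituted carbon of the alkyne to the oxygen end of the dipole. A barrier counts from the separated molecules; all energies are electronic, at ωB97M-V/def2-TZVP//B3LYP-D3(BJ)/def2-SVP in the gas phase. Eight of ten barriers of the card lie between 8.0 kcal/mol and 12.7 kcal/mol; the median is 10.6 kcal/mol. For a member left out, the estimate by the others' median lies 1.5 kcal/mol from its calculated barrier on the mean; it comes within two kcal/mol for 67% of the members. Without this reaction in the count the card's median, its estimate, is 10.6 kcal/mol. For this reaction the calculation gives a barrier of 9.1 kcal/mol. Against the card's middle eight tenths this barrier lies inside the span. The estimate missed by 1.5 kcal/mol, too high; that is about as large as the card's mean error of 1.5 kcal/mol. At the saddle point, C8-C6 measures 2.13 Å to 2.20 Å in eight of ten of the card's reactions, 2.16 Å by the card's estimate and 2.19 Å in the calculation; O4-C3 measures 2.07 Å to 2.24 Å in eight of ten of the card's reactions, 2.16 Å by the card's estimate and 2.09 Å in the calculation.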